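Look at what sits on the reacting atoms in this reaction: `CC[C:2]1=[CH:7][C@:3]2(C)[N:11]=[N:8][C@H:10]1[N:9]=[N:1]2>>CC[c:2]1[cH:10][n:8][n:11][c:3](C)[cH:7]1.[N:9]#[N:1]`. C3 carries a methyl group and C10 a hydrogen; C2, next to C10, carries an ethyl group, and C7, next to C3, a hydrogen. As drawn, from left to right, this step is a retro-Diels-Alder loss of dinitrogen from the bicyclic adduct of an azine and an alkyne. What is the reactant, then? It is a bicyclic molecule with C3 and C10 as bridgeheads, and three bridges of two atoms join them: C7 and C2 with their double bond, N11 and N8 with theirs, N1 and N9 with theirs. Each pair of bridges closes a six-membered ring. Which bonds break? C3-N1 breaks and N9-C10 breaks, the two single bonds that tie the N1-N9 bridge to the bridgeheads. And what does that bridge become? N1-N9 rises to a triple bond, and the pair is set free as dinitrogen, `N#N`. The other product is `CC[c:2]1[cH:10][n:8][n:11][c:3](C)[cH:7]1`, a six-membered ring with N8 and N11 adjacent. The bonds C3-N11, C3-C7, C10-N8 and C10-C2 gain double-bond character; N8-N11 and C7-C2 give up theirs. C3 now bears one ring nitrogen, N11, and C10 one, N8. Both barriers start from the reactant at its lowest located minimum; B3LYP-D3(BJ)/def2-SVP is the level of geometries, harmonic frequencies and energies alike; the gas is ideal, 1 atm, 298.15 K; in this class one molecule passes through the saddle point. A free energy of activation holds more than the electronic barrier: the changes in zero-point energy and thermal enthalpy, and the entropy change times minus the temperature. In free energy the barrier of this step reads 0.5 kcal/mol, in electronic energy 1.5 kcal/mol: they differ by the correction, -1.0 kcal/mol. One molecule keeps its translation and nearly all its rotation: the entropy term alone comes to -0.1 kcal/mol. In the 53 steps counted for this class the median correction is -0.8 kcal/mol, four in five from -1.0 kcal/mol to -0.7 kcal/mol; this step's correction lies at the lower end of that range. Once 0.8 kcal/mol was taken off, the electronic barrier came within the margin, 0.2 kcal/mol, of the barrier in free energy in at least four of five counted steps; estimate a further step likewise. On this step the rule predicts 0.7 kcal/mol, the calculation finds 0.5 kcal/mol, 0.2 kcal/mol away, inside the margin.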